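`O=[N+]([O-])c1cccc([C:7]([CH2:3][CH2:5][CH:8]=[CH2:4])=[CH2:6])c1`

Which groups sit on the reacting atoms? C7 carries a benzene ring with a nitro group at the meta position, as the drawn reaction has it: `O=[N+]([O-])c1cccc([C:7]([CH2:3][CH2:5][CH:8]=[CH2:4])=[CH2:6])c1>>O=[N+]([O-])c1cccc([C:7](=[CH2:3])[CH2:6][CH2:4][CH:8]=[CH2:5])c1`. C6 and C4 are methylene ends, C3 and C5 are the two methylene groups between them, and C8 carries one hydrogen.

Which bonds change? C4-C6 forms and C5-C3 breaks. C8-C5 rises to a double bond, and C3-C7 rises to a double bond. C4-C8 drops to a single bond, and C7-C6 drops to a single bond.

The step drawn here, read from left to right, is a Cope rearrangement.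

The molecules on the two sides of this step are the same, though atoms have changed places: the step is degenerate.

What might the structures alone suggest for the energies? The forecaster reasoned that reactant and product were the same molecule. It expected the lowest conformers on the two sides to coincide in energy. The forecaster pictured a chair path with partial bonding at C5-C3 and at C4-C6. The forecaster reasoned that the aryl group on C7 would stabilise the delocalised array somewhat. It expected the barrier to lie below that of the unsubstituted case. The meta nitro group should act only indirectly.

How high is the climb? The calculated saddle point is a chair, with the reacting atoms in a ring of six. Unless something else is named, barriers are counted from the reactant at its lowest located minimum and given in electronic energy, in the gas phase, at ωB97M-V/def2-TZVP//B3LYP-D3(BJ)/def2-SVP. The calculation finds a 36.1 kcal/mol barrier in electronic energy above the reactant at its lowest located minimum at ωB97M-V/def2-TZVP//B3LYP-D3(BJ)/def2-SVP in the gas phase. The blind forecast of 31.0 kcal/mol for the barrier in electronic energy above the reactant at its lowest located minimum at ωB97M-V/def2-TZVP//B3LYP-D3(BJ)/def2-SVP in the gas phase proved 5.1 kcal/mol too low.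

From where else can the count begin? The path has a starting point of its own, and the saddle point stands at a 36.1 kcal/mol barrier in electronic energy above the minimum at the reactant end of the path at ωB97M-V/def2-TZVP//B3LYP-D3(BJ)/def2-SVP in the gas phase.

What do other levels make of the same geometries? With the saddle point and the minima on both sides kept as optimised at B3LYP-D3(BJ)/def2-SVP, the barrier in electronic energy above the reactant at its lowest located minimum in the gas phase comes to 29.5 kcal/mol at B3LYP-D3(BJ)/def2-SVP, 32.8 kcal/mol at M06-2X/6-311+G(d,p), 31.4 kcal/mol at M06-2X/6-31G(d), 33.5 kcal/mol at ωB97X-D/def2-SVP and 36.1 kcal/mol at ωB97M-V/def2-TZVP.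

How do those values stand against the geometry's own level? With B3LYP-D3(BJ)/def2-SVP as the reference, M06-2X/6-31G(d)//B3LYP-D3(BJ)/def2-SVP gives a barrier, counted from the reactant at its lowest located minimum, that is 1.9 kcal/mol higher, in electronic energy in the gas phase. In the same comparison, with B3LYP-D3(BJ)/def2-SVP as the reference, M06-2X/6-311+G(d,p)//B3LYP-D3(BJ)/def2-SVP gives a barrier, counted from the reactant at its lowest located minimum, that is 3.3 kcal/mol higher, in electronic energy in the gas phase. And with B3LYP-D3(BJ)/def2-SVP as the reference, ωB97X-D/def2-SVP//B3LYP-D3(BJ)/def2-SVP gives a barrier, counted from the reactant at its lowest located minimum, that is 4.0 kcal/mol higher, in electronic energy in the gas phase.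

What does a surrounding continuum do? At B3LYP-D3(BJ)/def2-SVP, in electronic energy, a conductor-like polarizable continuum model of toluene in place of the gas phase moves the barrier, counted from the reactant at its lowest located minimum, by 0.1 kcal/mol: the two values count as about the same. In the same setting, at B3LYP-D3(BJ)/def2-SVP, in electronic energy, the SMD (solvation model based on density) continuum model of toluene in place of the gas phase lowers the barrier, counted from the reactant at its lowest located minimum, by 1.3 kcal/mol. Then, at B3LYP-D3(BJ)/def2-SVP, in electronic energy, a conductor-like polarizable continuum model of acetonitrile in place of the gas phase moves the barrier, counted from the reactant at its lowest located minimum, by 0.3 kcal/mol: the two values count as about the same. Finally, at B3LYP-D3(BJ)/def2-SVP, in electronic energy, the SMD (solvation model based on density) continuum model of acetonitrile in place of the gas phase lowers the barrier, counted from the reactant at its lowest located minimum, by 1.4 kcal/mol.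

Where does the step lead? The step has a reaction energy that comes to 0.1 kcal/mol in electronic energy between the reactant and the product, each at its lowest located minimum at ωB97M-V/def2-TZVP//B3LYP-D3(BJ)/def2-SVP in the gas phase. It also has a reaction energy that comes to 0.1 kcal/mol in electronic energy between the minima at the two ends of the path at ωB97M-V/def2-TZVP//B3LYP-D3(BJ)/def2-SVP in the gas phase. Its path shows a reaction energy that comes to 0.3 kcal/mol in electronic energy between the minima at the two ends of the path at B3LYP-D3(BJ)/def2-SVP in the gas phase. The blind forecast of 0.0 kcal/mol for the reaction energy in electronic energy between the reactant and the product, each at its lowest located minimum at ωB97M-V/def2-TZVP//B3LYP-D3(BJ)/def2-SVP in the gas phase proved 0.1 kcal/mol too low, which counts as a hit.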